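Read as drawn, `CC(C)(C)/[C:5]([CH:7]=[CH2:3])=[CH:9]/[CH:2]=[CH:6]\[CH3:10]>>CC(C)(C)[C:5](=[CH:7]/[CH3:3])/[CH:9]=[CH:2]\[CH:6]=[CH2:10]` has a tert-butyl group on C5, a methyl carbon, C10, on C6, and a methylene end, C3, on C7. The step drawn here, read from left to right, is a [1,7]-sigmatropic hydrogen shift.

The reactant is an open-chain triene with no formal charge on any atom. The seven carbons C10, C6, C2, C9, C5, C7 and C3 form one path, and the tert-butyl group is its one branch. C7-C3, C5-C9 and C2-C6 are drawn as double bonds, and they alternate with the single bonds C5-C7 and C2-C9. C10 carries three hydrogens, one of them H10, and C3 carries two. C5 carries no hydrogen, while C7, C9, C2 and C6 carry one each. As drawn, C2 stands cis to C7 across the C5-C9 double bond and trans to the tert-butyl group, and C9 and C10 stand cis across the C2-C6 double bond.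

H10-C10 breaks and H10-C3 forms. These are the two bonds lost and made outright, and the other six changes are changes of order along the path. C10-C6 rises to a double bond, C2-C9 rises to a double bond, and C5-C7 rises to a double bond. C6-C2 drops to a single bond, C9-C5 drops to a single bond, and C7-C3 drops to a single bond.

The product, `[CH2:10]=[CH:6]/[CH:2]=[CH:9]\[C:5](=[CH:7]/[CH3:3])C(C)(C)C`, is a triene with a new methylene end at C10 and a new methyl group at C3. C5 still bears the tert-butyl group. As drawn, the new double bond C2-C9 has C5 and C6 cis, and the new double bond C5-C7 has C3 and C9 cis.

Counted from the reactant at its lowest located minimum; in this class one molecule passes through the saddle point; all at B3LYP-D3(BJ)/def2-SVP in the gas phase, the geometries and harmonic frequencies too. Vibrations keep half a quantum each even at absolute zero: the zero-point energy; its change on the way to the saddle point goes into the barrier. The barrier goes from 21.7 kcal/mol in electronic energy to 19.6 kcal/mol with zero-point energy: by -2.1 kcal/mol. In the 333 reactions counted for this class the median correction is -2.6 kcal/mol, four in five from -3.0 kcal/mol to -2.2 kcal/mol. Taking 2.6 kcal/mol off the electronic barrier of each of these reactions gave the one with zero-point energy to within 0.4 kcal/mol in at least four cases in five: the margin to keep. What the median correction gives here, 19.1 kcal/mol, misses the computed 19.6 kcal/mol by 0.5 kcal/mol: outside the margin. This step's electronic barrier is better taken from ωB97M-V/def2-TZVP, which on the same geometries gives 28.9 kcal/mol.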